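`C[C@:5]1(c2ccc(Br)cc2)[CH:8]=[CH:2][O:3]1`

Two groups sit on C5, a methyl group and a bromophenyl group, and C5 is also bonded to O3 and to C8. That makes four different neighbours, so C5 is a stereocentre as drawn. The bromine stands para to the aryl carbon attached to C5, and no bond to it changes. Next to C5 lies C8, which carries one hydrogen and is joined by a double bond to C2. C2 also carries one hydrogen, and O3 links C2 back to C5. The reaction as drawn is `C[C@:5]1(c2ccc(Br)cc2)[CH:8]=[CH:2][O:3]1>>C/[C:5](c1ccc(Br)cc1)=[CH:8]/[CH:2]=[O:3]`. The reactant holds a four-membered ring of three carbons and one oxygen. The product holds no such ring: it is an open chain with its heavy atoms in the order O3, C2, C8, C5. One molecule goes in, one molecule comes out, and neither side carries a formal charge. Reading across the arrow, O3-C5 breaks. O3-C2 rises to a double bond, C8-C5 rises to a double bond, and C2-C8 drops to a single bond. No pair of atoms that was unbonded in the reactant is bonded in the product, and no hydrogen changes its carbon. The methyl and bromophenyl groups stay on C5, which ends with three neighbours and is a stereocentre no longer. C2 ends as the carbon of an aldehyde group. What remains is a question that the drawings leave open: how high is the barrier of this ring opening? Energies are electronic, at B3LYP-D3(BJ)/def2-SVP; the barrier is counted from the minimum at the reactant end of the path; each number in a solvent rests on single points at the gas-phase geometries and is set against the gas phase; 0.5 kcal/mol or less counts as about the same. For this ring opening the calculation arrives at a barrier of 21.4 kcal/mol in the gas phase. The conductor-like model lowers the barrier by 2.2 kcal/mol in acetonitrile and lowers it by 1.2 kcal/mol in toluene. SMD lowers the barrier by 1.7 kcal/mol in acetonitrile and lowers it by 0.9 kcal/mol in toluene. The conductor-like model and SMD lie within 0.5 kcal/mol of each other in the barrier, for each solvent. By charge is meant the IAO charge. The labelled atoms are, as drawn, the ring atoms O3, C2, C8 and C5, where O3-C5 breaks, O3-C2 and C8-C5 rise to double bonds, and C2-C8 drops to a single bond. Signs aside, the labelled atoms bear 0.26 e more charge at the transition state than at the reactant end of the path. In every 100 steps computed alike whose labelled atoms bear over 0.10 e more charge, signs aside, at the transition state, acetonitrile in the conductor-like model lowers the barrier in 64, raises it in 15 and leaves it about the same in 21: this step belongs to the 64 with the lower barrier; in SMD acetonitrile lowers this step's barrier.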